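On seeing the two structures, the forecaster thought of an ene reaction with all bond changes in one cyclic event. The starting materials are `[CH2:7]=[N:9][CH3:4]` and `[CH2:5]=[CH:8]C`, and the product is `[CH2:4]=[N:9][CH2:7][CH:8](C)[CH3:5]`. Partner A is `[CH2:7]=[N:9][CH3:4]`, which bears C4, H4, C7 and N9, and partner B is `[CH2:5]=[CH:8]C`, which bears C5 and C8. Six atoms make up the reacting ring: H4, C4, N9, C7, C8 and C5. As drawn, C4-H4 breaks and C5-H4 forms, so the hydrogen atom passes from the methyl carbon on nitrogen to the terminal carbon of the alkene. C8-C7 forms as the new carbon-carbon bond between the methylene carbon of the imine and the inner alkene carbon, which bears the methyl group. C7-N9 drops to a single bond and C4-N9 rises to a double bond. C8-C5 drops to a single bond.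

The forecaster reasoned that neither partner carries a group that would polarize the step. It mistakenly reasoned that the migrating hydrogen is a plain methyl hydrogen next to nitrogen, so that nothing would assist its transfer, when in fact this methyl group is aza-allylic and is activated by the adjacent imine double bond. On the forecaster's premise, a strong bond from carbon to hydrogen would have to be stretched while the double bonds are disturbed, and a high barrier was therefore expected. For the geometry, the forecaster pictured the hydrogen roughly midway between its two carbons. The new carbon-carbon bond was expected to be still long at that point. The forecaster assumed that the reaction would release only a moderate amount of energy, so the transition state should lie in the middle of the path.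

The geometry comes before the energy. The calculation locates a saddle point with lengths of 1.45 Å for C5-H4 and 2.13 Å for C8-C7 and 1.32 Å for C4-H4 at the transition state. For reference, the calculation gives C4-H4 measuring 1.10 Å at the reactant end of the path, and it gives C5-H4 measuring 1.10 Å at the product end of the path and C8-C7 measuring 1.54 Å. The saddle point has a single imaginary frequency of 1147i cm-1. The motion along this mode can be divided among the three bonds: of the stretching of the three forming and breaking bonds in the imaginary mode, C5-H4 makes up 54%, and of the stretching of the three forming and breaking bonds in the imaginary mode, C4-H4 makes up 43%. For the carbon-carbon bond, of the stretching of the three forming and breaking bonds in the imaginary mode, C8-C7 makes up 2%.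

How far has each bond changed at this point? A convention is needed here: by bond order is meant the Wiberg bond order in the IAO basis, by charge the IAO charge. The calculation gives C5-H4 with a bond order of 0.40 at the transition state, C8-C7 with a bond order of 0.43 and C4-H4 with a bond order of 0.53. According to the calculation, the three forming and breaking bonds have made 43% of their change in bond order on average, and at the transition state, C5-H4, C8-C7 and C4-H4 are about equally far along. The three bonds of the ring that only change their order appear as C4-N9 with a bond order of 1.34 at the transition state, C7-N9 with a bond order of 1.53 and C8-C5 with a bond order of 1.43. Along the whole course, the path has a single stage. The charges speak to the question of polarization. The calculation finds a net charge of -0.01 e on partner A at the transition state and a net charge of 0.01 e on partner B at the transition state. The migrating hydrogen carries a charge of 0.14 e on H4 at the reactant end of the path and a charge of 0.14 e on H4 at the transition state.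

The height of the saddle point is the remaining question. On the convention: what follows is electronic energy at B3LYP-D3(BJ)/def2-SVP in the gas phase wherever nothing else is named, with each barrier counted from the separated molecules. The barrier can be split into the cost of deforming each molecule and the interaction between the deformed molecules. By the calculation, the 30.8 kcal/mol of electronic energy to distort partner A, the 14.5 kcal/mol of electronic energy to distort partner B and the electronic interaction energy of -20.2 kcal/mol between them add up to the barrier of 25.1 kcal/mol in electronic energy above the separated molecules at B3LYP-D3(BJ)/def2-SVP in the gas phase. Between the two deformation costs, the electronic distortion energy of partner B at B3LYP-D3(BJ)/def2-SVP in the gas phase, 14.5 kcal/mol, is smaller than that of partner A, 30.8 kcal/mol. Single-point energies at two further levels were obtained on the same geometry, and the same saddle point gives a barrier in electronic energy above the separated molecules in the gas phase of 30.9 kcal/mol at M06-2X/def2-TZVP, 32.4 kcal/mol at ωB97M-V/def2-TZVP and 25.1 kcal/mol at B3LYP-D3(BJ)/def2-SVP.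

The guesses can now be taken one by one. On the height: the blind forecast of 38.0 kcal/mol for the barrier in electronic energy above the separated molecules at B3LYP-D3(BJ)/def2-SVP in the gas phase came out 12.9 kcal/mol too high. On the place of the saddle point along the path: the blind forecast that the transition state would be central holds: the transition state is central. On the new carbon-carbon bond: the blind forecast of 2.15 Å for C8-C7 at the transition state came out 0.02 Å too long, which counts as a hit. On the bond that gives up the hydrogen: the forecast of 1.38 Å for C4-H4 came out 0.06 Å too long, which counts as a hit.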